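Let us put the step on the board, `Clc1ccc([N:4]=[N+:3]=[N-:5])cc1.CO/[CH:7]=[CH:2]/C>>CO[C@@H:7]1[N:5]=[N:3][N:4](c2ccc(Cl)cc2)[C@H:2]1C`, and name its bonds: N4-C2 forms and N5-C7 forms. As drawn, no two atoms come apart. N4-N3 drops to a single bond, and C2-C7 drops to a single bond.

Now let us read the partners. In the azide `[N-:5]=[N+:3]=[N:4]c1ccc(Cl)cc1`, N4 carries the chlorophenyl ring, N3 stands in the middle and N5 is the end of the chain. In `C/[CH:2]=[CH:7]/OC`, C7 carries the methoxy group and C2 carries the methyl group. So N4 goes to the carbon with the methyl group, N5 goes to the carbon with the methoxy group, and the product `CO[C@@H:7]1[N:5]=[N:3][N:4](c2ccc(Cl)cc2)[C@H:2]1C` closes a ring through N4, N3, N5, C7 and C2. As drawn, from left to right, this step is a 1,3-dipolar cycloaddition of an azide to an alkene. At the saddle point the reacting atoms form a ring of five atoms.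

We have the saddle point and the minima on both sides optimised at B3LYP-D3(BJ)/def2-SVP, and every other level we look at is a single point on those geometries. Two questions go on the board. How high is the barrier at each level? And how far does each number lie from the one at the level of the geometries?

The setting, unless another is named: electronic energy, B3LYP-D3(BJ)/def2-SVP, the gas phase, with a barrier measured from the separated molecules. The climb to the saddle point comes out as a 15.7 kcal/mol barrier at B3LYP-D3(BJ)/def2-SVP in the gas phase, in electronic energy, above the separated molecules. For the step as a whole, the calculation has a -27.5 kcal/mol reaction energy at B3LYP-D3(BJ)/def2-SVP in the gas phase, in electronic energy, between the separate, relaxed molecules of the two sides.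

Next we keep the functional and change the basis set. What do we find for the saddle point? We find an 18.9 kcal/mol barrier at B3LYP-D3(BJ)/def2-TZVP//B3LYP-D3(BJ)/def2-SVP in the gas phase, in electronic energy, above the separated molecules. Set against B3LYP-D3(BJ)/def2-SVP, B3LYP-D3(BJ)/def2-TZVP//B3LYP-D3(BJ)/def2-SVP raises the barrier, counted from the separated molecules, by 3.2 kcal/mol; both barriers are in electronic energy in the gas phase. The whole step carries a -21.5 kcal/mol reaction energy at B3LYP-D3(BJ)/def2-TZVP//B3LYP-D3(BJ)/def2-SVP in the gas phase, in electronic energy, between the separate, relaxed molecules of the two sides.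

Now we hold that basis set and change the functional. Here the saddle point comes with an 18.8 kcal/mol barrier at PBE0-D3(BJ)/def2-TZVP//B3LYP-D3(BJ)/def2-SVP in the gas phase, in electronic energy, above the separated molecules. Set against B3LYP-D3(BJ)/def2-SVP, PBE0-D3(BJ)/def2-TZVP//B3LYP-D3(BJ)/def2-SVP raises the barrier, counted from the separated molecules, by 3.1 kcal/mol; both barriers are in electronic energy in the gas phase. For the step as a whole we write down a -30.3 kcal/mol reaction energy at PBE0-D3(BJ)/def2-TZVP//B3LYP-D3(BJ)/def2-SVP in the gas phase, in electronic energy, between the separate, relaxed molecules of the two sides.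

Our next level brings a different functional and a different basis set. The computed saddle point has a 20.1 kcal/mol barrier at M06-2X/6-31G(d)//B3LYP-D3(BJ)/def2-SVP in the gas phase, in electronic energy, above the separated molecules. Set against B3LYP-D3(BJ)/def2-SVP, M06-2X/6-31G(d)//B3LYP-D3(BJ)/def2-SVP raises the barrier, counted from the separated molecules, by 4.4 kcal/mol; both barriers are in electronic energy in the gas phase. Beside it we note a -34.4 kcal/mol reaction energy at M06-2X/6-31G(d)//B3LYP-D3(BJ)/def2-SVP in the gas phase, in electronic energy, between the separate, relaxed molecules of the two sides.

That leaves a different functional on the basis set we started from. We write a 20.6 kcal/mol barrier at ωB97X-D/def2-SVP//B3LYP-D3(BJ)/def2-SVP in the gas phase, in electronic energy, above the separated molecules on the board, and beneath it a -34.2 kcal/mol reaction energy at ωB97X-D/def2-SVP//B3LYP-D3(BJ)/def2-SVP in the gas phase, in electronic energy, between the separate, relaxed molecules of the two sides. Set against B3LYP-D3(BJ)/def2-SVP, ωB97X-D/def2-SVP//B3LYP-D3(BJ)/def2-SVP raises the barrier, counted from the separated molecules, by 4.9 kcal/mol; both barriers are in electronic energy in the gas phase.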